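Student: When people quote "the barrier" of this step, which number do they mean?

Tutor: Start with the bonds in `C/[N:5]=[N+:9](\C)[N-:1]C(=O)CC#N.C[C:8]#[CH:6]>>C[N:5]1[N:9](C)[N:1](C(=O)CC#N)[C:8](C)=[CH:6]1`. N5-C6 and N1-C8 are the two new bonds, N5-N9 drops to a single bond, and C6-C8 drops from a triple to a double bond. N1 carries the acyl group that ends in the cyano group, N5 and N9 carry a methyl group each, C8 carries a methyl group and C6 carries a hydrogen. The atoms N5, N9, N1, C8 and C6 close into a five-membered ring in the product. The step drawn here, read from left to right, is a 1,3-dipolar cycloaddition of an azimine to an alkyne.

One saddle point lies between these structures, yet several numbers can describe it. What is its height in bare electronic energy? What happens to that figure when vibrational and thermal terms enter? And from which zero is the height counted?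

Barriers are counted from the separated molecules; unless something else is named they are given in electronic energy, in the gas phase, at ωB97M-V/def2-TZVP//B3LYP-D3(BJ)/def2-SVP. On that footing the step has a barrier in electronic energy above the separated molecules at ωB97M-V/def2-TZVP//B3LYP-D3(BJ)/def2-SVP in the gas phase that comes to 12.1 kcal/mol.

Now take the kinds of energy one at a time. Next comes a barrier in electronic energy with zero-point energy above the separated molecules at ωB97M-V/def2-TZVP//B3LYP-D3(BJ)/def2-SVP in the gas phase that comes to 13.3 kcal/mol. The enthalpy of activation is the difference in enthalpy between the saddle point and the starting molecules at constant pressure, and it contains their zero-point and thermal energy. For this step the calculation gives a barrier in enthalpy above the separated molecules at ωB97M-V/def2-TZVP//B3LYP-D3(BJ)/def2-SVP in the gas phase that comes to 12.7 kcal/mol.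

And once free energy enters? The saddle point stands at a barrier in free energy (harmonic, 1 atm) above the separated molecules at ωB97M-V/def2-TZVP//B3LYP-D3(BJ)/def2-SVP in the gas phase that comes to 25.0 kcal/mol. What do the low modes do? Their treatment brings a barrier in free energy (low modes after Grimme, 1 atm) above the separated molecules at ωB97M-V/def2-TZVP//B3LYP-D3(BJ)/def2-SVP in the gas phase that comes to 25.4 kcal/mol. And the standard state? The step has a barrier in free energy (low modes after Grimme, 1 M) above the separated molecules at ωB97M-V/def2-TZVP//B3LYP-D3(BJ)/def2-SVP in the gas phase that comes to 23.5 kcal/mol.

So far every figure has had the separated molecules as its zero. What does the count look like from a second zero? The same saddle point stands at a barrier in electronic energy above the complex of the two partners at ωB97M-V/def2-TZVP//B3LYP-D3(BJ)/def2-SVP in the gas phase that comes to 18.0 kcal/mol. For the final kind of energy above, the step has a barrier in free energy (low modes after Grimme, 1 M) above the complex of the two partners at ωB97M-V/def2-TZVP//B3LYP-D3(BJ)/def2-SVP in the gas phase that comes to 20.2 kcal/mol.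

The gap between the two zeros has a figure of its own. Counted from the complex of the two partners the barrier in electronic energy at B3LYP-D3(BJ)/def2-SVP in the gas phase is 7.8 kcal/mol higher than counted from the separated molecules. Keep basis-set superposition in mind: with a double-zeta basis, partners that sit close use each other's basis functions, so the complex and the saddle point both come out a few kcal/mol too low relative to the separated molecules.

Where does the step lead once the ring has closed? The step shows a reaction energy of -49.2 kcal/mol in electronic energy between the minima at the two ends of the path at B3LYP-D3(BJ)/def2-SVP in the gas phase. The path shows a reaction energy of -49.3 kcal/mol in electronic energy between the minima at the two ends of the path at ωB97M-V/def2-TZVP//B3LYP-D3(BJ)/def2-SVP in the gas phase.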